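`C1(=CC[C@H]2[C@]([C@@H]1C[CH:10]=[O:9])(CCCC2(C)C)C)C=O.C/[CH:7]=[CH:2]\[N:1]1CCC[C@H]1[C:11]([OH:5])=O`

How high is the barrier of the step drawn below, and which of its several numbers is meant? The substrate carries its reacting aldehyde, C10 double-bonded to O9, on a two-carbon arm off a fused pair of six-membered rings, and a second aldehyde group sits on a ring double bond. In the propanal proline enamine, N1 belongs to a five-membered ring and bears C2, which is double-bonded to C7, and C7 carries a methyl group. The ring carbon next to N1 holds the carboxylic acid, with C11 bonded to O5 and O5 to H5.

Drawn in full, the step is `C1(=CC[C@H]2[C@]([C@@H]1C[CH:10]=[O:9])(CCCC2(C)C)C)C=O.C/[CH:7]=[CH:2]\[N:1]1CCC[C@H]1[C:11]([OH:5])=O>>C1=C(C=O)[C@@H](C[C@H:10]([OH:9])[C@@H:7](C)/[CH:2]=[N+:1]2/[C@@H](CCC2)[C:11]([O-:5])=O)[C@]2(C)CCCC([C@H]2C1)(C)C`. The step is an addition of a proline enamine to an aldehyde. Between the two sides, C10-C7 and O9-H5 form and H5-O5 breaks. C2-C7 becomes single, N1-C2 turns into a double bond and C10-O9 falls to a single bond. The product bears a positive charge on N1 and a negative charge on O5.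

The forecaster reasoned that proton delivery from the acid to O9 would spare the step a bare alkoxide. It reasoned that the transition state should gain from charge attraction and from dispersion with the large substrate. The forecaster thought charge separation costly in the gas phase. It expected the binding of the two partners to offset that cost. For the reaction energy, the forecaster argued that trading a carbonyl double bond for a new single bond between carbons should be favourable. It expected a hydroxyl group to add to that gain. The forecaster expected the separated charges of the product to offset part of that gain in the gas phase. Only close ion pairing and contact of the new hydroxyl with the carboxylate should stabilise them.

Barriers count from the separate molecules, in gas-phase electronic energy, unless said otherwise. The origin of energies and geometries is OrbMol v2 (a neural network potential). For the step as drawn the computation returns a 4.8 kcal/mol barrier in electronic energy above the isolated molecules. The blind forecast of 5.0 kcal/mol for the barrier in electronic energy above the separated molecules turned out 0.2 kcal/mol too high. The path was followed from one starting conformer.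

The next question is the kind of energy. Treating low modes after Grimme means giving each vibration an entropy between that of a harmonic oscillator and that of a free rotor, closer to the rotor the softer the vibration, while zero-point energy and enthalpy stay harmonic. On the scale of free energy (low modes after Grimme, 298 K, 1 atm), the barrier counted from the isolated molecules is 16.5 kcal/mol above its value in electronic energy. The result is a 21.3 kcal/mol barrier in free energy above the separated molecules.

A barrier has a second possible zero, the two partners bound to each other. Counting from the partners' complex instead of the separated molecules adds 9.7 kcal/mol to the electronic barrier. This gives a 14.5 kcal/mol barrier in electronic energy above the complex of the two partners. Its counterpart is a 16.3 kcal/mol barrier in free energy above the complex of the two partners.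

What remains is where the step leads. The computation yields a reaction energy of -9.4 kcal/mol in electronic energy between the separate, relaxed molecules of both sides. The blind guess of -11.0 kcal/mol for the reaction energy in electronic energy between the separated, relaxed molecules of both sides proved 1.6 kcal/mol too low. The step also shows a reaction energy of 0.2 kcal/mol in electronic energy between the two end minima (a count that starts at the reactant complex). The potential imitates ωB97M-V in def2-TZVPD. The energy of the saddle point was lowered by three tenths of a kcal/mol, a correction fitted to DFT on related steps. Zero-point energy is missing from the electronic energies, and a hydrogen moves in this step.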